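`COC(=O)[C:9]1=[CH:1][CH:4]=[CH:6][CH2:7][S:8]1>>COC(=O)[C:9](/[CH:1]=[CH:4]\[CH:6]=[CH2:7])=[S:8]`

`CC(=O)N(C)[C:9]1=[CH:1][CH:4]=[CH:6][CH2:7][S:8]1>>CC(=O)N(C)[C:9](/[CH:1]=[CH:4]\[CH:6]=[CH2:7])=[S:8]`

The two reactions shown share their class: either one, taken from left to right as drawn, is a six-electron ring opening of a 2H-thiopyran, in which the bond from sulfur to the saturated ring carbon breaks, to an open-chain thiocarbonyl compound with a cis middle double bond.

Both reactions share one skeleton and one set of atom labels on each side. On the left stands a ring of six atoms, one of them sulfur. On the right stands an open chain of those same atoms, with sulfur at one end as a thiocarbonyl sulfur and a methylene end at the other. In the ring, S8 is bonded to the saturated carbon C7 and to the substituted carbon C9. The bond that is gone on the right is S8-C7. S8-C9, C7-C6 and C4-C1 each rise to a double bond, and C1-C9 and C6-C4 each drop to a single bond. No atoms are joined on the right that are not already joined on the left.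

The one change between the two reactions is the group on C9. The methoxycarbonyl member carries an ester group, bound to C9 through its carbonyl carbon. The acetyl(methyl)amino member carries a nitrogen with a methyl and an acetyl group, bound to C9 through that nitrogen. On both sides the group sits directly on an atom whose bonds change: C9 is the ring carbon between S8 and C1 on the left and the thiocarbonyl carbon on the right.

The reaction energies compared come from the single level B3LYP-D3(BJ)/def2-SVP, for the gas phase; which member has the lower, that is the more negative, reaction energy is said only for differences above 1.0 kcal/mol; the structures of reactants and products were optimised once, at B3LYP-D3(BJ)/def2-SVP, and their harmonic frequencies come from that level too; both reaction energies are defined alike: the difference between the reactant and the product, each at its lowest located minimum, with the left-hand side subtracted; free energy is meant at 298.15 K, with each molecule as an ideal gas at 1 atm.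

In electronic energy the reaction energy of the methoxycarbonyl member is 19.2 kcal/mol and that of the acetyl(methyl)amino member 11.2 kcal/mol, so that the acetyl(methyl)amino member lies 8.0 kcal/mol lower.

The reaction energies in free energy are 16.5 kcal/mol (the methoxycarbonyl member) and 10.7 kcal/mol (the acetyl(methyl)amino member): a difference of 5.8 kcal/mol, and the acetyl(methyl)amino member lies lower.

The difference, the acetyl(methyl)amino member's reaction energy less the methoxycarbonyl member's, is what a formal exchange would cost or give: the acetyl(methyl)amino member's reaction forwards together with the methoxycarbonyl member's backwards.

From electronic energy to free energy, -2.7 kcal/mol is the shift of the methoxycarbonyl member's reaction energy and -0.5 kcal/mol that of the acetyl(methyl)amino member's: the difference goes from -8.0 kcal/mol to -5.8 kcal/mol, a change of 2.2 kcal/mol.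

For 222 pairs from 205 reactions of the class, this change of the kind of energy shifts a reaction energy by 2.8 kcal/mol and the difference within a pair by 0.3 kcal/mol, median sizes; in eight pairs out of ten the difference changes by at most 0.6 kcal/mol; ranking is possible in electronic energy for 181 pairs: in free energy the ranking comes out the same in 171, opposite in none, too close to call in 10; this pair is part of that count.

Looking ahead to the next pair of this class, the difference in free energy can be put equal to the one in electronic energy, a rule that is off by 0.6 kcal/mol or less eight times out of ten; the lower member stays the lower in 171 of 181 pairs that can be ranked; one reaction energy alone shifts by 2.8 kcal/mol in the median, at least double the 0.3 kcal/mol of a difference; whether the harmonic treatment is right in itself, these counts do not say.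

Held against that rule, this pair's difference changes by 2.2 kcal/mol, outside the rule's 0.6 kcal/mol; and the acetyl(methyl)amino member keeps the lower reaction energy from electronic energy to free energy.

How often such an estimate holds was counted on some computed cases of the class; for further cases it may hold less often.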